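Bonds to account for in `COC(=O)[C:9]1=[CH:3][C@@H:7]2[C@@H](OC)C[C@H:2]1[O:8][C:4]2=O>>COC(=O)[C:9]1=[CH:2]C[C@H](OC)[CH:7]=[CH:3]1.O=[C:4]=[O:8]`: C7-C4 and C2-O8 break, and no pair of atoms becomes newly bonded. The reactant is one molecule, a six-membered carbon ring with a two-atom link across it. Going round the ring: C9, C3, C7, a carbon bearing a methoxy group, a methylene carbon, C2, and back to C9. C9 and C3 share the ring's one double bond, and C9 carries a methyl ester group. C3 bears one hydrogen. The link runs from C2 through O8 to C4 and on to C7, and C4 is a carbonyl carbon with its other oxygen doubly bonded, which makes the link part of a cyclic ester. C2 and C7 each bear one hydrogen. C7 stands next to the methoxy-bearing carbon, and C2 stands next to the methylene carbon and the ester-bearing C9. C4 and O8 leave as carbon dioxide, in which O8-C4 rises to a double bond. In the carbon ring, C7-C3 rises to a double bond in place of the lost link at C7, C9-C2 rises to a double bond in place of the lost link at C2, and C3-C9 drops to a single bond between the two new double bonds.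

Of this reaction's class 57 reactions are computed by us and summarised on a card (the numbers of one class's reactions, counted together); each is, as drawn, a retro-Diels-Alder loss of carbon dioxide from the bicyclic adduct of a 2-pyrone and an alkene; without exception they start from the adduct of 2-pyrone, methyl 2-pyrone-3-carboxylate or methyl 2-pyrone-5-carboxylate, and a monosubstituted alkene. The setting: electronic energy, ωB97M-V/def2-TZVP//B3LYP-D3(BJ)/def2-SVP, the gas phase; a barrier is measured from the minimum at the reactant end of the path. On the card the middle eight tenths of the barriers run from 35.9 kcal/mol to 39.8 kcal/mol, around a median of 38.5 kcal/mol. The card's test on itself: each member is left out in turn and given the median of the others; the mean absolute error is 1.1 kcal/mol, and 81% of the estimates lie within two kcal/mol. The other members' median gives this reaction 38.5 kcal/mol. This reaction's own calculation finds a barrier of 38.1 kcal/mol. Against the card's middle eight tenths this barrier lies inside the span. The estimate missed by 0.4 kcal/mol, too high; that is smaller than the card's mean error of 1.1 kcal/mol. At the saddle point, for C7-C4 eight of ten of the card's reactions have 1.79 Å to 1.84 Å, the card estimates 1.83 Å, and the calculation gives 1.83 Å; for C2-O8 eight of ten of the card's reactions have 2.12 Å to 2.19 Å, the card estimates 2.14 Å, and the calculation gives 2.14 Å.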